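Problem: for the reaction `C[CH:3]=[O:6].N[CH2:8][CH2:4][NH2:2]>>[NH2+:2]=[CH-:4].C[CH:3]([OH:6])[CH2:8]N`, how high is the barrier, and which of the two new bonds, C8-C3 or H4-O6, is further along at the transition state? The answer is wanted in the following convention. Bond orders (Wiberg, IAO basis) and IAO charges are ours, at B3LYP-D3(BJ)/def2-SVP on the geometries of the RGD1 data set. The saddle point and the energies are that set's own: electronic energies at B3LYP-D3/TZVP in the gas phase, each side as the set optimised it, each molecule on its own. The set assigned the saddle point to this reaction with a trained classifier, and it reports no path followed from it at a DFT level.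

Solution. What do the drawn structures demand? In the diamine `N[CH2:8][CH2:4][NH2:2]`, C4 carries H4 and N2 and is bonded to C8. In the aldehyde `C[CH:3]=[O:6]`, C3 is doubly bonded to O6. In the amino alcohol `C[CH:3]([OH:6])[CH2:8]N`, C8 is bonded to C3 and the former H4 is bonded to O6. The fragment `[NH2+:2]=[CH-:4]` keeps C4 and N2 alone. So C8-C3 forms and H4-O6 forms, while C4-C8 breaks and C4-H4 breaks. C3-O6 drops to a single bond, and C4-N2 rises to a double bond. The reacting atoms C4, C8, C3, O6 and H4 form a ring of five atoms at the transition state.

How far apart are these atoms there? The optimised saddle point shows 1.81 Å for H4-O6 and 1.97 Å for C8-C3 and 1.10 Å for C4-H4 and 2.46 Å for C4-C8 at the transition state.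

What share of its change has each new bond made? On the carbon-carbon bond, C8-C3 has made 56% of its change in bond order. On the bond to hydrogen, H4-O6 has made 11% of its change in bond order. The comparison that the problem asks for: C8-C3 is further along than H4-O6 at the transition state.

What of the two breaking bonds? Here the bond order of C4-C8 at the transition state, 0.23, is smaller than that of C4-H4, 0.83.

Do the four bonds change evenly? The calculation gives a synchronicity of 0.53 at the transition state.

How high is the climb? The computed energies yield a barrier above the separate reactants that comes to 77.1 kcal/mol. What does the product side cost? It comes with a reaction energy of 43.6 kcal/mol. For the way back there is a reverse barrier of 33.5 kcal/mol above the separate products.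

Answer: a barrier of 77.1 kcal/mol above the separate reactants at B3LYP-D3/TZVP; C8-C3 further along than H4-O6 at the transition state.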